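`C[C:11]1=[CH:1][C@@H:6]2[O:2][C:8](=O)[C@H:7]1[C:5](C)=[C:3]2C>>C[c:11]1[cH:1][cH:6][c:3](C)[c:5](C)[cH:7]1.O=[C:8]=[O:2]`

`C[C:5]1=[C:3](C)[C@@H:6]2[CH:1]=[C:11](C(F)(F)F)[C@H:7]1[C:8](=O)[O:2]2>>O=[C:8]=[O:2].C[c:5]1[cH:7][c:11](C(F)(F)F)[cH:1][cH:6][c:3]1C`

The pair shown is made of two reactions of a single class: from left to right as drawn, a retro-Diels-Alder loss of carbon dioxide from the bicyclic adduct of a 2-pyrone and an alkyne each time.

One thing differs: the group on C11, a methyl group in the methyl member and a trifluoromethyl group in the trifluoromethyl member. Left-hand side, each time: one bicyclic molecule with bridgeheads C6 and C7. Three bridges join them: C1 and C11, linked by a double bond; C3 and C5, also linked by a double bond, each with a methyl group; and the lactone unit, O2 and C8, with the carbonyl oxygen on C8. Right-hand side, each time: two separate molecules. One is carbon dioxide, built from C8, O2 and the carbonyl oxygen. The other is a benzene ring of C11, C1, C6, C3, C5 and C7, carrying three methyl groups in the methyl member, and two methyl groups plus the trifluoromethyl group in the trifluoromethyl member.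

Bond changes, for both: C7-C8 breaks and C6-O2 breaks. No pair of atoms is bonded on the right that was unbonded on the left. O2-C8 rises to a double bond. C7-C11, C7-C5, C1-C6 and C6-C3 gain double-bond character, and C11-C1 and C5-C3, drawn double on the left, become bonds of the benzene ring.

Where the group sits: on the left, on C11, an end of C7-C11 and of C11-C1, and bonded to C7, the carbon of the broken C7-C8. C1 stands between C11 and C6, the carbon of the broken C6-O2. On the right, on C11 of the benzene ring, between C7 and C1.

For both members the reaction energy is taken between the separate, relaxed molecules of the two sides, right-hand side less left-hand side; neither the kind of energy nor the medium changes: each number is an electronic reaction energy in the gas phase; structures are not part of the comparison: reactants and products are those optimised at B3LYP-D3(BJ)/def2-SVP for both levels; two reaction energies within 1.0 kcal/mol of each other are too close to call; otherwise the more negative one is named as the lower.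

At B3LYP-D3(BJ)/def2-SVP, -42.5 kcal/mol is computed as the reaction energy of the methyl member, -45.0 kcal/mol as that of the trifluoromethyl member; the trifluoromethyl member's reaction energy is the lower of the two, by 2.5 kcal/mol.

At ωB97M-V/def2-TZVP the methyl member shows a reaction energy of -39.2 kcal/mol, the trifluoromethyl member one of -42.1 kcal/mol: the trifluoromethyl member is lower in reaction energy by 2.9 kcal/mol.

Run the trifluoromethyl member's reaction forwards and the methyl member's backwards, on paper: the energy of that exchange is the trifluoromethyl member's reaction energy less the methyl member's.

The shifts from B3LYP-D3(BJ)/def2-SVP to ωB97M-V/def2-TZVP are +3.3 kcal/mol (the methyl member) and +2.9 kcal/mol (the trifluoromethyl member): the difference goes from -2.5 kcal/mol to -2.9 kcal/mol, a change of 0.4 kcal/mol.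

For 326 pairs from 245 reactions of the class, signs aside, the median is 3.7 kcal/mol for a reaction energy's shift and 0.3 kcal/mol for a difference's change, and 0.6 kcal/mol bounds the change in eight pairs out of ten; ranking is possible at B3LYP-D3(BJ)/def2-SVP for 247 pairs: at ωB97M-V/def2-TZVP the ranking comes out the same in 227, opposite in none, too close to call in 20; this pair is part of that count.

Looking ahead to the next pair of this class, take the difference at ωB97M-V/def2-TZVP to be its value at B3LYP-D3(BJ)/def2-SVP: within 0.6 kcal/mol of that value eight times out of ten; the ranking is kept in 227 of 247 ranked pairs; single reaction energies are shifted at least twice as much, 3.7 kcal/mol against 0.3 kcal/mol in the median; whether either level is right in itself, these counts do not say.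

In this pair the difference changes by 0.4 kcal/mol, within the rule's 0.6 kcal/mol; at B3LYP-D3(BJ)/def2-SVP as at ωB97M-V/def2-TZVP, the lower reaction energy belongs to the trifluoromethyl member.

How often such an estimate holds was counted on some computed cases of the class; for further cases it may hold less often.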